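Notes on this sulfide and this bromide, for later use. What the forecaster could see: the two structures, the bonds that change, the level, the medium and what was asked. What it could not see: any number of the calculation, so no length, no charge and no energy. The step as drawn is `COCC[S:6]C.C=C[CH2:5][Br:7]>>C=C[CH2:5][S@+:6](C)CCOC.[Br-:7]`. As drawn, from left to right, this step is a bimolecular alkylation of a sulfide by an alkyl halide to a sulfonium salt. Partner A is `COCC[S:6]C`, which bears S6, and partner B is `C=C[CH2:5][Br:7]`, which bears C5 and Br7.

Reading the drawing comes next. S6 carries a methyl group and a methoxyethyl chain. C5 is a methylene carbon with Br7 on one side and the vinyl group on the other. S6-C5 forms and C5-Br7 breaks in the same step, so two neutral molecules become a sulfonium cation and a bromide anion.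

The forecaster reasoned that creating charge should cost energy. It expected the polar medium to pay much of that cost back. The forecaster thought that bromide would be a good leaving group. It expected S6 to act as an ordinary soft sulfide with easy reach of C5. The forecaster judged the ether oxygen too remote to take any part. The forecaster argued that the double bond next to C5 would ease the substitution. It also reasoned that this double bond would keep bond making and bond breaking in balance, so the transition state should sit near the middle of the path. Both partial bonds should be stretched beyond their normal lengths at that point, and the forecaster guessed a value for each. It guessed a barrier from the balance of those costs and helps, counted from the encounter complex.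

Now the computed side, item by item. Start with the frontier orbitals of the two separate partners. The gap from the HOMO of partner A to the LUMO of partner B at B3LYP-D3(BJ)/ma-def2-SVP (with p functions on hydrogen), 4.9 eV, is smaller than the gap from the HOMO of partner B to the LUMO of partner A at B3LYP-D3(BJ)/ma-def2-SVP (with p functions on hydrogen), 7.8 eV.

On to the geometry, beginning with the bond that breaks. The path starts with a C5-Br7 distance of 2.02 Å at the reactant end of the path, and the optimised saddle point has a C5-Br7 distance of 2.60 Å at the transition state. The forecast of 2.50 Å for C5-Br7 is 0.10 Å shorter than the calculated value and counts as a hit. On the sulfur side, the product carries an S6-C5 distance of 1.85 Å at the product end of the path, and the saddle point has an S6-C5 distance of 2.65 Å at the transition state. The forecast of 2.45 Å for S6-C5 is 0.20 Å shorter than the calculated value. The three reacting atoms come out with an angle S6-C5-Br7 of 161° at the transition state.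

Lengths alone leave the bonding open, so bond orders are the next thing to note. The charges are IAO charges and the bond orders are of Wiberg's kind, in the IAO basis, at B3LYP-D3(BJ)/ma-def2-SVP (with p functions on hydrogen). The saddle-point structure has a bond order of 0.28 for S6-C5 at the transition state beside a bond order of 0.38 for C5-Br7. How far has each bond come? S6-C5 has made 30% of its change in bond order, and C5-Br7 has made 59% of its change in bond order. On average the two forming and breaking bonds stand at 44% of their change in bond order. The blind forecast that the transition state would be central holds: the transition state is central. C5-Br7 is further along than S6-C5 at the transition state. Bond making and bond breaking are thus less in balance than the forecaster expected. The path has a single stage.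

Charges go in pairs, each atom at both points. The leaving atom shows -0.16 e on Br7 at the reactant end of the path, then -0.66 e on Br7 at the transition state. The sulfur shows 0.02 e on S6 at the reactant end of the path, then 0.23 e on S6 at the transition state. The carbon between them shows -0.24 e on C5 at the reactant end of the path, then -0.13 e on C5 at the transition state.

That leaves the energies. What follows is free energy (low modes after Grimme, 1 M) at ωB97M-V/def2-TZVP on geometries from B3LYP-D3(BJ)/ma-def2-SVP (with p functions on hydrogen) in a conductor-like polarizable continuum model of acetonitrile wherever nothing else is named, with each barrier counted from the complex of the two partners; the geometries were optimised in that medium too. For the whole step the calculation reports a reaction energy in free energy (low modes after Grimme, 1 M) between the minima at the two ends of the path at ωB97M-V/def2-TZVP//B3LYP-D3(BJ)/ma-def2-SVP (with p functions on hydrogen) in a conductor-like polarizable continuum model of acetonitrile that comes to -9.6 kcal/mol. The computed climb to the transition state comes out as a barrier in free energy (low modes after Grimme, 1 M) above the complex of the two partners at ωB97M-V/def2-TZVP//B3LYP-D3(BJ)/ma-def2-SVP (with p functions on hydrogen) in a conductor-like polarizable continuum model of acetonitrile that comes to 17.4 kcal/mol. The blind forecast of 21.0 kcal/mol for the barrier in free energy (low modes after Grimme, 1 M) above the complex of the two partners at ωB97M-V/def2-TZVP//B3LYP-D3(BJ)/ma-def2-SVP (with p functions on hydrogen) in a conductor-like polarizable continuum model of acetonitrile lies 3.6 kcal/mol over the calculated value.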